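`Cl[c:5]1o[cH:3][cH:2][cH:9]1.C/[CH:4]=[CH:8]/C#N`

Student: If a paper quotes a barrier for this cycloaddition, how high is that barrier at each of the levels tried?

Tutor: Begin with the atoms themselves. At the saddle point the reacting atoms form a ring of six: C5, C9, C2 and C3 from the furan `Cl[c:5]1o[cH:3][cH:2][cH:9]1`, and C4 and C8 from the alkene `C/[CH:4]=[CH:8]/C#N`. C5 carries the chlorine, C4 the methyl group and C8 the cyano group. Read the drawn structures forward. C5-C4 forms and C3-C8 forms, two new bonds in all. C9-C2 rises to a double bond. C5-C9 drops to a single bond, C2-C3 drops to a single bond, and C4-C8 drops to a single bond. The result is the oxygen-bridged bicycle `C[C@H]1[C@H](C#N)[C@H]2C=C[C@]1(Cl)O2`, and the approach located in the calculation is the exo one.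

The saddle point and the minima on both sides were optimised at B3LYP-D3(BJ)/def2-SVP in the gas phase. Every other level named below is a single point on those structures. Two questions are open. What does going from the geometry's own level to each other level do to the barrier? And what does the dispersion term contribute to it?

Before any energy, one convention: what follows is electronic energy at B3LYP-D3(BJ)/def2-SVP in the gas phase wherever nothing else is named, with each barrier counted from the separated molecules.

Take the dispersion term to begin with: at B3LYP-D3(BJ)/def2-SVP, in electronic energy, the D3(BJ) dispersion term lowers the barrier, counted from the separated molecules, by 9.7 kcal/mol. Now leave the geometry's own level for the level that has another basis set and lacks that term: in electronic energy in the gas phase, the change from B3LYP-D3(BJ)/def2-SVP to B3LYP/6-31G(d)//B3LYP-D3(BJ)/def2-SVP raises the barrier, counted from the separated molecules, by 9.1 kcal/mol. Then keep the dispersion term and go to the triple-zeta basis set instead: in electronic energy in the gas phase, the change from B3LYP-D3(BJ)/def2-SVP to B3LYP-D3(BJ)/def2-TZVP//B3LYP-D3(BJ)/def2-SVP raises the barrier, counted from the separated molecules, by 4.1 kcal/mol.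

With the shifts said, how high does the barrier itself stand at each level? Here is the full set for this one saddle point: keeping the structures of the saddle point and of the minima on both sides as B3LYP-D3(BJ)/def2-SVP gave them, the barrier in electronic energy above the separated molecules in the gas phase is 17.5 kcal/mol at B3LYP-D3(BJ)/def2-SVP, 26.6 kcal/mol at B3LYP/6-31G(d), 27.1 kcal/mol at B3LYP/def2-SVP and 21.6 kcal/mol at B3LYP-D3(BJ)/def2-TZVP.

The reaction energy is a separate question, asked of the same levels. The geometry's own level has a reaction energy in electronic energy between the separate, relaxed molecules of the two sides at B3LYP-D3(BJ)/def2-SVP in the gas phase that comes to -9.6 kcal/mol. For the next level the calculation finds a reaction energy in electronic energy between the separate, relaxed molecules of the two sides at B3LYP/6-31G(d)//B3LYP-D3(BJ)/def2-SVP in the gas phase that comes to -2.4 kcal/mol. Then comes a reaction energy in electronic energy between the separate, relaxed molecules of the two sides at B3LYP/def2-SVP//B3LYP-D3(BJ)/def2-SVP in the gas phase that comes to -0.3 kcal/mol. The remaining level yields a reaction energy in electronic energy between the separate, relaxed molecules of the two sides at B3LYP-D3(BJ)/def2-TZVP//B3LYP-D3(BJ)/def2-SVP in the gas phase that comes to -5.0 kcal/mol. Outside that comparison, ωB97M-V/def2-TZVP, which benchmarks usually find more accurate, gives this step a barrier of 20.8 kcal/mol and a reaction energy of -15.1 kcal/mol on the same geometries.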